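`COC(=O)c1ccc([C:2](=[CH2:8])[N-:7][N+:9]#[C:4]C)cc1>>COC(=O)c1ccc([C:2]2=[N:7][N:9]=[C:4](C)[CH2:8]2)cc1`

`C[C:4]#[N+:9][N-:7][C:2](C(F)(F)F)=[CH2:8]>>C[C:4]1=[N:9][N:7]=[C:2](C(F)(F)F)[CH2:8]1`

The two reactions shown share their class: either one, taken from left to right as drawn, is a 1,5-electrocyclisation of an N-vinyl nitrile imine.

The two structures differ in one group: the 4-(methoxycarbonyl)phenyl member has a 4-(methoxycarbonyl)phenyl group where the trifluoromethyl member has a trifluoromethyl group. The left-hand side of either member is an open chain. Reading along it from the methylene end, C8 is double-bonded to C2, C2 is single-bonded to N7, N7 is bonded to N9, and N9 is triple-bonded to C4, which carries a methyl group. N7 bears a formal negative charge and N9 a formal positive charge. The right-hand side of either member is a five-membered ring with two neighbouring nitrogens and no formal charges. Its ring atoms, in order, are C2, N7, N9, C4 and C8.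

The C4-C8 bond exists on the right-hand side alone: it forms. C2-C8 drops to a single bond, N7-C2 rises to a double bond, and C4-N9 is drawn triple on the left and double on the right. No bond is lost outright. The changed group stands on C2 on both sides, so it is attached directly to an atom whose bonds change. In the 4-(methoxycarbonyl)phenyl member, C2 is joined to a benzene ring carbon, and the ester group stands para to that position. In the trifluoromethyl member, C2 is joined to the carbon that holds the three fluorines.

Structures are not part of the comparison: reactants and products are those of B3LYP-D3(BJ)/def2-SVP, and so are the harmonic frequencies; the reaction energies compared come from the single level B3LYP-D3(BJ)/def2-SVP, for the gas phase; both reaction energies are defined alike: the difference between the reactant and the product, each at its lowest located minimum, with the left-hand side subtracted; a difference of 1.0 kcal/mol or less is too close to call; above that, the lower reaction energy is the more negative or less positive one; in the free energies the temperature is 298.15 K and each molecule is an ideal gas at 1 atm.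

In electronic energy the 4-(methoxycarbonyl)phenyl member shows a reaction energy of -41.3 kcal/mol, the trifluoromethyl member one of -36.1 kcal/mol; the difference comes to 5.2 kcal/mol, and the lower value belongs to the 4-(methoxycarbonyl)phenyl member.

The 4-(methoxycarbonyl)phenyl member's reaction energy in free energy amounts to -37.6 kcal/mol, the trifluoromethyl member's to -32.6 kcal/mol; the 4-(methoxycarbonyl)phenyl member's reaction energy is the lower of the two, by 5.0 kcal/mol.

Run the trifluoromethyl member's reaction forwards and the 4-(methoxycarbonyl)phenyl member's backwards, on paper: the energy of that exchange is the trifluoromethyl member's reaction energy less the 4-(methoxycarbonyl)phenyl member's.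

The 4-(methoxycarbonyl)phenyl member's reaction energy shifts by +3.7 kcal/mol between electronic energy and free energy; the trifluoromethyl member's shifts by +3.5 kcal/mol; the difference was +5.2 kcal/mol and becomes +5.0 kcal/mol: a change of 0.2 kcal/mol.

The count for this class covers 86 pairs built from 59 reactions: signs aside, the median is 3.6 kcal/mol for a reaction energy's shift and 0.3 kcal/mol for a difference's change, and 0.7 kcal/mol bounds the change in eight pairs out of ten; of 54 pairs with a lower member in electronic energy, that member is still the lower in free energy in 49, the other one in none, and the call is too close in 5; this pair is part of that count.

If the pair is a new one of this class, take the difference as it stands in electronic energy and use that value in free energy: eight pairs out of ten stay within 0.7 kcal/mol; the lower member stays the lower in 49 of 54 pairs that can be ranked; single reaction energies are shifted at least twice as much, 3.6 kcal/mol against 0.3 kcal/mol in the median; the counts compare one setting with the other and give no verdict on the harmonic treatment.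

The rule, applied to this pair, misses by 0.2 kcal/mol, within the 0.7 kcal/mol allowed; and the 4-(methoxycarbonyl)phenyl member keeps the lower reaction energy from electronic energy to free energy.

How often such an estimate holds was counted on some computed cases of the class; for further cases it may hold less often.

The electronic reaction energies are better taken from ωB97M-V/def2-TZVP, which on the same geometries gives -51.7 kcal/mol for the 4-(methoxycarbonyl)phenyl member and -46.6 kcal/mol for the trifluoromethyl member.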